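`CC[B:6](CC)[CH2:5][C:2](c1ccncc1)=[O:9]`

Boron B6 carries two ethyl groups and the methylene carbon C5. C5 has two hydrogens and is joined to the carbonyl carbon C2. Besides its carbonyl oxygen O9, C2 bears a pyridine ring, attached through the ring carbon opposite the ring nitrogen. The step as drawn: `CC[B:6](CC)[CH2:5][C:2](c1ccncc1)=[O:9]>>CC[B:6](CC)[O:9][C:2](c1ccncc1)=[CH2:5]`. As drawn, from left to right, this step is a 1,3-shift of boron from carbon to oxygen in an alpha-boryl ketone.

On the left stands the ketone `CC[B:6](CC)[CH2:5][C:2](=[O:9])c1ccncc1`, with a diethylboryl group on its alpha carbon; the atoms B6, C5, C2 and O9 form an open chain in that sequence. On the right stands the boron enolate `[CH2:5]=[C:2]([O:9][B:6](CC)CC)c1ccncc1`. The new bond on the product side is B6-O9, and B6-C5 is gone. C2-O9 drops to a single bond, and C5-C2 rises to a double bond. O9 now links B6 to C2. C5 is a terminal methylene carbon, double-bonded to C2, and C2 is an alkene carbon bearing O9 and the pyridine ring. B6 is bound to one oxygen and two carbons on the product side, where the ketone has it bound to three carbons.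

The comparison is of electronic energies in the gas phase; a reaction energy is the difference between the reactant and the product, each at its lowest located minimum; the two levels differ in how the energy is computed, not in the structures: the geometries are those of B3LYP-D3(BJ)/def2-SVP. For this step the calculation gives a reaction energy of -19.1 kcal/mol at M06-2X/def2-TZVP and of -16.5 kcal/mol at ωB97M-V/def2-TZVP; that is a shift of +2.6 kcal/mol. Within the class, over 88 counted steps, the median shift is +3.2 kcal/mol, with eight of ten between +2.5 kcal/mol and +3.7 kcal/mol; this step is among those counted and lies inside that span. With a further step of this class in hand, add 3.2 kcal/mol to its reaction energy at M06-2X/def2-TZVP to estimate the one at ωB97M-V/def2-TZVP, give or take 0.7 kcal/mol, that span's farthest reach from its median; the margin tells how well the one level can stand in for the other in this class, not how accurate either is. On this step: -19.1 kcal/mol plus 3.2 kcal/mol gives -15.9 kcal/mol, where ωB97M-V/def2-TZVP gives -16.5 kcal/mol; the two values lie 0.6 kcal/mol apart, inside the margin; without the median shift the two values lie 2.6 kcal/mol apart.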